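In the reaction `CC/[CH:5]=[N+:9](/C)[O-:8].CS[C:4]#[C:6]C>>CC[C@H:5]1[N:9](C)[O:8][C:4](SC)=[C:6]1C`, an ethyl group and one hydrogen sit on C5 of the nitrone, and a double bond joins C5 to N9. A methyl group and O8 sit on N9, which bears the formal positive charge, while O8 bears the formal negative charge. The reacting ends of the nitrone are C5 and O8, with N9 between them. The second molecule is an alkyne whose triple bond joins C4 and C6. A methylthio group, attached through its sulfur, sits on C4, and a methyl group sits on C6, leaving neither alkyne carbon with a hydrogen. Two bonds form in the reaction: C5 joins C6 in a new carbon-carbon bond, and O8 joins C4 in a new carbon-oxygen bond. The C5-N9 double bond drops to a single bond, and the C4-C6 triple bond drops to a double bond. The new ring holds five atoms, C5, N9, O8, C4 and C6, in that order; C5 is now a stereocentre, and N9 and O8 carry no formal charge. For this reaction's class there is a card (a summary in numbers, counted over reactions of one class), made from 57 reactions that we computed ourselves; as drawn, each is a 1,3-dipolar cycloaddition of a nitrone to an alkyne; they all pair a nitrone with a disubstituted alkyne. A barrier counts from the separated molecules; all energies are electronic, at ωB97M-V/def2-TZVP//B3LYP-D3(BJ)/def2-SVP in the gas phase. 12.0 kcal/mol is the card's median barrier, and 6.5 kcal/mol to 14.5 kcal/mol holds eight of ten of its barriers. The card's test on itself: each member is left out in turn and given the median of the others; the mean absolute error is 2.3 kcal/mol, and 61% of the estimates lie within two kcal/mol. Estimated from the other members alone, this reaction's barrier is 11.9 kcal/mol. Calculated, this reaction's barrier is 15.1 kcal/mol. Against the card's middle eight tenths this barrier lies over the span's upper end. By 3.2 kcal/mol the estimate is too low: a miss larger than the card's mean error, 2.3 kcal/mol. At the saddle point, C5-C6 measures 2.07 Å to 2.28 Å in eight of ten of the card's reactions, 2.20 Å by the card's estimate and 2.11 Å in the calculation; O8-C4 measures 2.02 Å to 2.32 Å in eight of ten of the card's reactions, 2.12 Å by the card's estimate and 2.37 Å in the calculation.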